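`CC[C:2]#[N+:6][CH2-:1].c1cncc([C:9]#[CH:4])c1`

Notes for later, on this nitrile ylide step. Start with what sits on the reacting atoms. C2 carries an ethyl group and is joined by a triple bond to N6, which has a formal plus charge. On the other side of N6 stands C1, a methylene end with a formal minus charge, so the three-atom unit runs C2, N6, C1. In the alkyne, C9 carries the pyridine ring and C4 is the terminal carbon with its one hydrogen. The ring nitrogen of the pyridine has no label, and no bond to it changes as drawn.

The whole step as drawn: `CC[C:2]#[N+:6][CH2-:1].c1cncc([C:9]#[CH:4])c1>>CC[C:2]1=[N:6][CH2:1][CH:4]=[C:9]1c1cccnc1`.

As drawn, from left to right, this step is a 1,3-dipolar cycloaddition of a nitrile ylide to an alkyne.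

Two bonds form, C2-C9 and C1-C4. C2-C9 joins the carbon with the ethyl group to the carbon with the pyridine ring. C1-C4 joins the methylene end to the terminal alkyne carbon. The product as drawn carries neither formal charge. C9-C4 is a triple bond in the alkyne and a double bond in the product, and N6 has a double bond to C2 there. Going round the new ring: C2, N6, C1, C4, C9, back to C2. The drawn product is a five-membered ring with an ethyl group and a pyridine ring as its two substituents.

That is the structures done. Now the path, from the reactant end. Convention for bonds: bond orders are Wiberg bond orders in the IAO basis. Convention for energies: unless the sentence names something else, read every energy as electronic energy at B3LYP-D3(BJ)/def2-SVP in the gas phase and every barrier as measured from the complex of the two partners.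

Keep an eye on two pairs of atoms, C2 with C9 and C1 with C4. At 1% of the stretch of the path in which the bonds change, the electronic energy at B3LYP-D3(BJ)/def2-SVP in the gas phase is 7.1 kcal/mol above the complex of the two partners, with C2-C9 at 2.73 Å (bond order 0.05), C1-C4 at 2.88 Å (0.06).

Where does the transition state lie? The transition state comes at 28% of the stretch of the path in which the bonds change.

How high does it stand? The calculation finds a barrier of 10.2 kcal/mol in electronic energy above the complex of the two partners at B3LYP-D3(BJ)/def2-SVP in the gas phase. Right beside it goes a barrier of 11.7 kcal/mol in electronic energy above the complex of the two partners at ωB97M-V/def2-TZVP//B3LYP-D3(BJ)/def2-SVP in the gas phase.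

How far, in bond order, have the two forming bonds come at the transition state? The two forming bonds have made 18% of their change in bond order at the transition state, on average: by that measure (under 40% early, over 60% late) it is early; where it lies on the way, in per cent of the stretch, is another measure.

The path has a single stage.

Now back to C2-C9 and C1-C4. At 51% of the stretch of the path in which the bonds change, the electronic energy at B3LYP-D3(BJ)/def2-SVP in the gas phase is 0.0 kcal/mol above the complex of the two partners, with C2-C9 at 2.27 Å (bond order 0.43), C1-C4 at 2.10 Å (0.59).

At 51% of that stretch the path is not yet at its end: the energy there lies 85.3 kcal/mol above the minimum at the product end of the path. The calculation gives a reaction energy that comes to -85.3 kcal/mol in electronic energy between the minima at the two ends of the path at B3LYP-D3(BJ)/def2-SVP in the gas phase.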